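`CO[C:1]1=[N:3][C@H:6](C2OCCO2)[CH2:5]1`

In this step C5-C6 breaks, C5-C1 rises to a double bond, N3-C6 rises to a double bond, and C1-N3 drops to a single bond. No bond forms between atoms that are unconnected in the reactant, and reactant and product are isomers. The reactant is `CO[C:1]1=[N:3][C@H:6](C2OCCO2)[CH2:5]1`, a four-membered ring of three carbon atoms and one nitrogen atom. Around this ring the atoms run C1, N3, C6, C5 and back to C1. C1 is the carbon of the ring's imine unit and carries a methoxy group through its oxygen atom. N3 carries no substituent. C5 is a ring methylene group that joins C1 to C6. C6 is a stereocentre and bears one hydrogen atom and a dioxolane ring. That dioxolane is a five-membered ring with two oxygen atoms, and it is attached through the carbon atom between them. The product is `CO[C:1](/[N:3]=[CH:6]/C1OCCO1)=[CH2:5]`, an open chain in which the former ring atoms lie in the sequence C5, C1, N3, C6. C5 is now a terminal methylene group with its two hydrogen atoms. C1 still carries the methoxy group. N3 stands between C1 and C6 as an imine nitrogen, still with no substituent. C6 keeps its one hydrogen atom and the dioxolane ring, and it is no longer a stereocentre. No hydrogen atom moves in this step, and neither the methoxy group nor the dioxolane ring has a bond that changes. 41 reactions that we have computed ourselves make up a card of this reaction's class: each, as drawn, a four-electron ring opening of a 1-azetine, each with a path that joins its two ends; all of them start from a 2-methoxy-1-azetine with a group at position 4. The level is ωB97M-V/def2-TZVP//B3LYP-D3(BJ)/def2-SVP in the gas phase, the energies are electronic, and a barrier counts from the minimum at the reactant end of the path. On the card the middle eight tenths of the barriers run from 27.7 kcal/mol to 38.9 kcal/mol, around a median of 34.8 kcal/mol. How far such an estimate carries, the members show: left out in turn and given the median of the others, they are missed by 2.9 kcal/mol on the mean; for 54% of them the estimate lies within two kcal/mol. For this reaction the estimate, the median of the other members, is 34.8 kcal/mol. Calculated, the barrier is 40.9 kcal/mol. Among the card's barriers this one lies over the upper end of the span that holds eight of ten. The estimate came out 6.1 kcal/mol too low, a miss larger than the card's mean error of 2.9 kcal/mol. At the saddle point, for C5-C6 the card's middle eight tenths run from 2.12 Å to 2.17 Å, the card's estimate is 2.16 Å, the calculated length 2.17 Å. As judged by how far its bonds have changed, the saddle point is central.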